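The bonds to settle in `COC(=O)[C@H]1[C@H](C(C)=O)[C@@H:8]2[CH:1]=[N:6][C@@:9]1(C)[N:3]=[N:2]2>>COC(=O)[C@H]1[C@H](C(C)=O)[CH:8]=[CH:1][N:6]=[C:9]1C.[N:2]#[N:3]` are C9-N3 and N2-C8: both break, and the drawing shows no new link between atoms that were apart.

The step drawn here, read from left to right, is a retro-Diels-Alder loss of dinitrogen from the bicyclic adduct of an azine and an alkene.

Drawn out, the left-hand structure is a cage: two bridgehead carbons joined by three bridges of two atoms each, so every ring in it has six members. The bridgeheads are C8 and C9. One bridge is the azo unit, with N2 double-bonded to N3, N2 on C8 and N3 on C9. The second bridge is the imine unit, with C1 double-bonded to N6, C1 on C8 and N6 on C9. The third bridge is a pair of saturated, unlabelled carbons.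

Now the groups on this frame. C9 carries a methyl group and no hydrogen. C8 carries one hydrogen, and so does C1. The carbon of the third bridge that is bonded to C9 carries a methyl ester group and a hydrogen. The carbon of that bridge bonded to C8 carries an acetyl group and a hydrogen. The ester group therefore stands next to C9 and the acetyl group next to C8, and neither stands directly on an atom of a breaking bond.

Take N2 and N3 out as a unit and the azo bridge is gone. N3-N2, a double bond in the cage, ends as the triple bond of dinitrogen, the second product. No reagent enters, and the two products hold every atom of the cage between them.

What remains is one six-membered ring, and it holds one nitrogen. It runs from C9 through N6 to C1 and C8, then through the acetyl-bearing carbon and the ester-bearing carbon back to C9. In this ring C9-N6 rises to a double bond, C8-C1 rises to a double bond, and C1-N6 drops to a single bond. C9 keeps its methyl group, C8 and C1 keep their one hydrogen each, and the two carbons of the third bridge stay saturated, each with its own group and hydrogen.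

A bond's progress is the share made of its change in Wiberg bond order from end to end of the path; the energies, electronic, in the gas phase, at B3LYP-D3(BJ)/def2-SVP, count from the minimum at the reactant end of the path.

The barrier comes to 6.1 kcal/mol, the reaction energy to -37.0 kcal/mol.

The saddle point has C9-N3 at 1.79 Å (bond order 0.58) and N2-C8 at 1.82 Å (bond order 0.59).

There the two breaking bonds have come 36% of their way on the mean; in its class, 376 steps computed alike, the median is 39% and eight of ten lie between 36% and 42%: this step lies at the lower edge of that span, within a point of its end.

Up to a reaction energy of -35.3 kcal/mol, their median, these steps make up the more downhill half, with saddle points at a median of 38%; the other half at 39%: within a point of each other: in this class the two halves do not part; this step is of the more downhill half.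

The 167 classes computed alike, cut in three by their median reaction energies: in the most downhill third (-107.9 kcal/mol to -35.0 kcal/mol) the classes' saddle points lie at a median of 26%, in the middle third at 39%, in the third at the uphill end (-7.8 kcal/mol to +38.4 kcal/mol) at 51%; this step's class, at -35.3 kcal/mol, is of the first third; for related steps textbooks know this direction, the more downhill the earlier the saddle point, as the Hammond postulate.

On a next step of this step's class allow for 3 points to either side of the class's median: eight of ten or more of its steps lie within that.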